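Which bonds does the step below make, and what margin does a further step of its class call for?

On the left of `C[CH:3]=[N+:6]=[N-:4].CS(=O)(=O)[C:1]#[N:8]>>CS(=O)(=O)[C:1]1=[N:8][N:4]=[N:6][C@@H:3]1C`, a methyl group and one hydrogen sit on C3, and a methylsulfonyl group sits on C1. The step drawn here, read from left to right, is a 1,3-dipolar cycloaddition of a diazo compound to a nitrile.

One reactant, `C[CH:3]=[N+:6]=[N-:4]`, is a chain of three atoms, C3, N6 and N4, with a formal positive charge on the central N6 and a formal negative charge on the terminal N4; C3 is double-bonded to N6. The other reactant, `CS(=O)(=O)[C:1]#[N:8]`, has a sulfur atom bonded to C1 and a triple bond from C1 to N8; that sulfur also bears two oxygens and a methyl group. The product, `C[C@H:3]1[N:6]=[N:4][N:8]=[C:1]1S(C)(=O)=O`, is a ring of five atoms, running C1, N8, N4, N6, C3 and back to C1, and it has no formal charges. Two bonds are new on the product side: C3-C1 forms between the two carbon ends, and N4-N8 forms between the two nitrogen ends. No two atoms bonded on the left are parted on the right. C3-N6 drops to a single bond. C1-N8, triple on the left, is double in the ring. C3 is drawn as a stereocentre in the product, and the sulfonyl group stands on the ring carbon C1.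

By reaction energy is meant the difference between the separate, relaxed molecules of the two sides; the geometries come from B3LYP-D3(BJ)/def2-SVP and stay the same at both levels; all energies are electronic energies in the gas phase. From B3LYP/def2-SVP to B3LYP-D3(BJ)/def2-SVP this step's reaction energy goes from -20.1 kcal/mol to -27.0 kcal/mol, a shift of -6.9 kcal/mol. In this class, with 63 steps counted, the shift has a median of -6.5 kcal/mol, eight of ten from -8.5 kcal/mol to -5.0 kcal/mol; this step, one of those counted, lies inside that span. For a further step of this class, its reaction energy at B3LYP/def2-SVP less 6.5 kcal/mol stands for the one at B3LYP-D3(BJ)/def2-SVP, allowing 2.0 kcal/mol, as far as that span reaches from the median; such a margin covers the move from one level to the other and says nothing of the error left at the second. On this step: -20.1 kcal/mol less 6.5 kcal/mol gives -26.6 kcal/mol, where B3LYP-D3(BJ)/def2-SVP gives -27.0 kcal/mol; 0.4 kcal/mol apart, inside the margin.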